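On the left of `c1ccc(-c2cccc[n:6]2)cc1.C[C:4](=[O:3])[O:9][OH:2]>>c1ccc(-c2cccc[n+:6]2[O-:2])cc1.C[C:4]([OH:3])=[O:9]`, N6 is the ring nitrogen of a pyridine with a phenyl group on one of its two neighbouring carbons, and O2 is the end oxygen of peracetic acid, bonded to O9 and H2. As drawn, from left to right, this step is an oxidation of a pyridine at nitrogen to its N-oxide by a peracid.

N6 has two ring carbons as neighbours. The carbon on one side bears the phenyl group, a second six-membered ring joined by a single bond, and the carbon on the other side bears a hydrogen. In the peracid, a methyl group and two oxygens sit on C4: O3 by a double bond and O9 by a single bond. O9 links C4 to O2. Oxygen O2 passes to the nitrogen: N6-O2 forms and O2-O9 breaks. H2 leaves O2, so O2-H2 breaks, and it passes to the other oxygen on C4, where H2-O3 forms. At C4, O9-C4 rises to a double bond and C4-O3 drops to a single bond. The pyridine product carries a formal plus charge on N6 and a formal minus charge on O2. The acid product is acetic acid, with the former H2 on O3 and O9 as its carbonyl oxygen.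

A barrier is counted from the separated molecules; the barriers told here are electronic energies, all at B3LYP-D3(BJ)/def2-SVP; no structure was relaxed in a solvent model: each such model acts on the gas-phase geometries as they are. For this step the calculation gives a barrier of 11.5 kcal/mol in the gas phase and of 7.3 kcal/mol in a conductor-like polarizable continuum model of acetonitrile; the shift with the change of medium is -4.2 kcal/mol. With 56 steps of this class counted, this change of medium moves the barrier by -4.6 kcal/mol in the median; -5.3 kcal/mol to -3.6 kcal/mol covers eight of ten steps; this step, itself counted, lies within that span. If a further step of this class is in question, its barrier in the gas phase less 4.6 kcal/mol stands for the one in the conductor-like model of acetonitrile; the margin that goes with the estimate is 1.0 kcal/mol, the farthest that the span runs from its median; the margin takes up the spread of the shift: how near a continuum model comes to a real solvent is another matter. Worked through for this step, 11.5 kcal/mol less 4.6 kcal/mol equals 6.9 kcal/mol; the calculation in the conductor-like model of acetonitrile gives 7.3 kcal/mol; the two lie 0.4 kcal/mol apart, inside the margin; had nothing been taken off, 4.2 kcal/mol would lie between the two. On the same geometries the more reliable ωB97M-V/def2-TZVP gives this step a gas-phase barrier of 22.5 kcal/mol.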